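Let us start at the board with what is drawn, and take our time over it. The reaction is `CC(C)/[C:5](C)=[S+:2]/[O-:8].FC(F)(F)[C:7]#[CH:1]>>CC(C)[C@@:5]1(C)[S:2][O:8][C:7](C(F)(F)F)=[CH:1]1`. On the left, C5 carries a methyl group and an isopropyl group and is doubly bonded to S2. S2 is drawn with a plus sign and holds O8, which is drawn with a minus sign. So the chain of three atoms C5, S2, O8 has carbon at one end, oxygen at the other and sulfur in the middle. In the other molecule, C7 carries the trifluoromethyl group, C1 carries a hydrogen, and a triple bond joins the two.

On the right we find a ring of five atoms, and we can walk round it: C5, S2, O8, C7, C1, and back to C5. Two new bonds form, C5-C1 and O8-C7. C5-S2 drops to a single bond in the ring, and C1-C7 is drawn there as a double bond. S2 and O8 remain joined to each other. The way round is fixed by the drawing: C5, with its methyl and isopropyl groups, is joined to the carbon that bears the hydrogen, and O8 is joined to the carbon that bears the trifluoromethyl group.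

The step drawn here, read from left to right, is a 1,3-dipolar cycloaddition of a sulfine (a thiocarbonyl oxide) to an alkyne.

What is open for us? Where along the path does the transition state lie, and how high is it? Do C5-C1 and O8-C7 change together or one after the other?

For the numbers we put on the board, the level is B3LYP-D3(BJ)/def2-SVP in the gas phase and the energies are given in electronic energy, unless something else is named; a barrier is counted from the complex of the two partners. Also, charges are IAO charges and bond orders are Wiberg bond orders in the IAO basis.

We look at the two pairs of atoms that become bonded, C5 with C1 and O8 with C7. 1% into the stretch of the path in which the bonds change, the electronic energy at B3LYP-D3(BJ)/def2-SVP in the gas phase stands at 8.8 kcal/mol above the complex of the two partners; C5-C1 is 2.66 Å long (bond order 0.05), O8-C7 is 2.52 Å long (0.06).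

Next we look for the top of the climb. Where is it? The transition state lies at 39% of the stretch of the path in which the bonds change, and judged by how far the bond changes have come, the transition state is early. For its height we write down a 17.2 kcal/mol barrier in electronic energy above the complex of the two partners at B3LYP-D3(BJ)/def2-SVP in the gas phase. Beside it stands a 24.2 kcal/mol barrier in electronic energy above the complex of the two partners at ωB97M-V/def2-TZVP//B3LYP-D3(BJ)/def2-SVP in the gas phase.

What does the profile look like as a whole? The path runs in one stage.

That leaves our two new bonds. Where does each of them stand at the midpoint of its own change? C5-C1 reaches half of its change at 51% of the stretch of the path in which the bonds change, and O8-C7 reaches half of its change at 56% of that stretch.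

We walk on beyond the transition state and read the same two pairs of atoms once more, lengths and bond orders side by side.

51% into the stretch of the path in which the bonds change, the electronic energy at B3LYP-D3(BJ)/def2-SVP in the gas phase stands at 14.7 kcal/mol above the complex of the two partners; C5-C1 is 2.11 Å long (bond order 0.51), O8-C7 is 1.99 Å long (0.46). At 51% of that stretch the path is not yet at its end: the energy there lies 74.3 kcal/mol above the minimum at the product end of the path. The calculation gives a -59.6 kcal/mol reaction energy in electronic energy between the minima at the two ends of the path at B3LYP-D3(BJ)/def2-SVP in the gas phase. Oxidised sulfur needs a larger basis than def2-SVP. On the same geometries the more reliable ωB97M-V/def2-TZVP gives this step a reaction energy of -51.0 kcal/mol.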